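Which bonds have to be made and broken, and between which labelled atoms, in `C/[N:5]=[CH:2]/[O:6][C:1](=O)c1ccc(C#N)cc1>>C[N:5]([CH:2]=[O:6])[C:1](=O)c1ccc(C#N)cc1`?

The step drawn here, read from left to right, is a Mumm rearrangement.

N5-C1 forms and O6-C1 breaks: C1 passes from O6 to N5.

What is the molecule on the left? N5 carries a methyl group and stands in a double bond to C2. C2 bears one hydrogen and is joined by a single bond to O6. O6 links C2 to C1, the carbon of an acyl group. C1 has a double bond to its carbonyl oxygen and a single bond to a benzene ring, and that ring has a cyano group para to C1.

What is the molecule on the right? It is an imide. N5 bears three carbons, namely the methyl carbon, C2 and C1, and no hydrogen. C2 is a formyl carbon, with one hydrogen and O6 as its carbonyl oxygen.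

What becomes of the two bonds at C2? C2-O6 rises to a double bond. C2-N5 drops to a single bond.

Both levels are run on one set of geometries, from B3LYP-D3(BJ)/def2-SVP; by reaction energy is meant the difference between the reactant and the product, each at its lowest located minimum; the comparison is of electronic energies in the gas phase.

From B3LYP-D3(BJ)/def2-SVP to ωB97M-V/def2-TZVP this step's reaction energy goes from -19.0 kcal/mol to -17.2 kcal/mol; that is a shift of +1.8 kcal/mol.

Over 147 counted steps of this class, the median shift is +2.3 kcal/mol and eight of ten fall between +1.5 kcal/mol and +3.1 kcal/mol; this step is among those counted and lies inside that span.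

As to a further step of the class, add 2.3 kcal/mol to its reaction energy at B3LYP-D3(BJ)/def2-SVP to estimate the one at ωB97M-V/def2-TZVP, with a margin of 0.8 kcal/mol, as far as that span reaches from the median; such a margin covers the move from one level to the other and says nothing of the error left at the second.

This step by the rule: -19.0 kcal/mol plus 2.3 kcal/mol comes to -16.7 kcal/mol; the calculation at ωB97M-V/def2-TZVP has -17.2 kcal/mol; the difference, 0.5 kcal/mol, is inside the margin.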